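The bonds to be made and broken can be read from the drawing: in `Clc1ccccc1[C:1](=[O:6])[SiH3:2]>>Clc1ccccc1[C:1][O:6][SiH3:2]`, Si2-O6 forms and Si2-C1 breaks.

The step drawn here, read from left to right, is a 1,2-shift of silicon from carbon to oxygen in an acylsilane.

What stands on the left? The molecule is `[O:6]=[C:1]([SiH3:2])c1ccccc1Cl`. Its C1 is a carbonyl carbon with three neighbours: O6 through a double bond, Si2 through a single bond, and a carbon of a benzene ring through a single bond. The ring bears a chlorine atom on the carbon adjacent to the one joined to C1. O6 has C1 as its one neighbour here. Si2 carries three hydrogens, and C1 is its fourth partner.

What stands on the right? The molecule is `[SiH3:2][O:6][C:1]c1ccccc1Cl`. O6 has two single bonds here, one to C1 and one to Si2, and C1-O6 drops to a single bond. C1 has two neighbours as drawn, O6 and the ring carbon, and it bears no hydrogen, so it is a neutral divalent carbon, a carbene.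

Between which atoms does silicon shift? C1 and O6 are bonded to each other on both sides, and Si2 passes from the one to the other.

The geometries come from B3LYP-D3(BJ)/def2-SVP and stay the same at both levels; a reaction energy is the difference between the reactant and the product, each at its lowest located minimum; electronic energies in the gas phase are used throughout.

The reaction energy of this step is 31.3 kcal/mol at B3LYP/def2-SVP, 33.6 kcal/mol at B3LYP-D3(BJ)/def2-SVP, a shift of +2.3 kcal/mol.

In this class, with 105 steps counted, the same change of level shifts the reaction energy by +1.8 kcal/mol in the median, by +0.9 kcal/mol to +2.8 kcal/mol in eight of ten; this step is among those counted and lies inside that span.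

With a further step of this class in hand, the class's rule gives its reaction energy at B3LYP-D3(BJ)/def2-SVP as the one at B3LYP/def2-SVP plus 1.8 kcal/mol, usually to within 1.0 kcal/mol, as far as that span reaches from the median; that margin is on the change of level alone.

This step by the rule: 31.3 kcal/mol plus 1.8 kcal/mol comes to 33.1 kcal/mol, against 33.6 kcal/mol at B3LYP-D3(BJ)/def2-SVP, a gap of 0.5 kcal/mol, inside the margin.

How often such an estimate holds was counted on some computed cases of the class; for further cases it may hold less often.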